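The butyl chain, the oxygen on sulfur, the thiazole ring, the amino group and every other bonded pair stay the same on both sides of this step, and one drawing serves for the start and the end: `CCCC[S@@+]([O-])c1sc2nc(-c3nc(C)cs3)[cH:8][c:3](-[c:10]3[cH:6]nc(C)[n:7]3[CH3:9])[c:5]2c1[NH2:2]` You asked what it costs to swing the five-membered imidazole ring about C10-C3, the bond joining it to the fused pyridine. The neural network potential OrbMol v2 produced the structures and energies. Of the four atoms beside the axis, N7 bears a methyl group, C6 bears a hydrogen, C5 belongs to a fused ring and C8 bears a hydrogen. What happens here is a turn around the bond that joins two aromatic rings, through the plane. Going through the plane brings N7 past C8 and C6 past C5. A second flat form, N7 beside C5, was left out.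

Working blind, the forecaster took this route as the gentler of the two, as the methyl on N7 met only the small H8, while the other route drove that methyl into the amino group. Two contacts were still held to set the barrier: the methyl against H8, like the ortho methyl of a crowded biaryl, and H6 against the amino group, like a peri contact. Both looked softened, as the five-membered ring splayed its substituents outward and the fused thiophene opened the peri gap. The forecaster also let the amino group tilt its hydrogens, such as H2, away, and let the methyl turn until H9 was staggered. Overlap between the rings seemed to offer only slight relief in the flat form, too little to pay for the strain, and the minimum was pictured as strongly twisted yet short of a right angle. The barrier was judged moderate, with the sulfoxide and the butyl chain as spectators.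

Here is what the calculation found. Values are gas-phase electronic energy, counted from the first minimum. The step faces a barrier of 14.0 kcal/mol. The path started from a single starting conformer. The end lies 2.0 kcal/mol above the start, which leaves 12.0 kcal/mol for the reverse step.

Now read the geometry. At the top the twist of one ring against the other comes to 14°; it is about 70° at the outset and about 55° at the finish. The torsion angle N7-C10-C3-C5 measures 161° at the top. Where N7 passes C8, H9···H8 closes to 2.00 Å at the top. On the edge where C6 faces C5, the closest contact at the top is H6···H2 at 1.91 Å. The angle C10-C3-C5 is 122° at the outset, 126° at the top and 124° at the finish. C10-C3 is 1.47 Å at all three points. The potential approximates ωB97M-V with def2-TZVPD.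

Set the forecast beside these results. The guess of 10.0 kcal/mol for the barrier proved 4.0 kcal/mol too low. The guess of 65° for the twist at the start was about 5° too narrow.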